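The two partners carry their substituents unevenly. In `C[CH:9]=[N+:4]=[N-:6]` the terminal carbon C9 bears one methyl group and one hydrogen, and the chain runs from C9 through N4 to N6. In `CS[C:5](C)=[CH2:8]` the alkene carbon C5 bears a methyl group and a methylthio group, while C8 is a bare methylene. Each molecule offers two ends, so two ring closures are open. In one, C9 bonds to C5 and N6 bonds to C8, as path 4 shows: `C[CH:9]=[N+:4]=[N-:6].CS[C:5](C)=[CH2:8]>>CS[C@@:5]1(C)[C@@H:9](C)[N:4]=[N:6][CH2:8]1`. Path 3 makes the same two bonds and ends in `CS[C@:5]1(C)[CH2:8][N:6]=[N:4][C@H:9]1C`, which differs from the product of path 4 in the configuration at C9. In the other closure, C9 bonds to C8 and N6 bonds to C5, as path 1 shows: `C[CH:9]=[N+:4]=[N-:6].CS[C:5](C)=[CH2:8]>>CS[C@:5]1(C)[N:6]=[N:4][C@H:9](C)[CH2:8]1`. Path 2 makes the same two bonds and ends in `CS[C@@:5]1(C)[CH2:8][C@H:9](C)[N:4]=[N:6]1`, which again differs at C9. Every product is a ring of five atoms with N4 and N6 side by side. In all four paths C5-C8 drops to a single bond and C9-N4 drops to a single bond.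

The forecaster reasoned that the methylthio group would push electron density onto C8. It reasoned that the C9-C8 bond would form naturally, and that sulfur lone pairs should stabilise positive character developing at C5. The forecaster argued that paths 3 and 4 would have to join the methyl-bearing C9 to a carbon already holding two groups. The forecaster judged that both arguments should place paths 1 and 2 clearly below paths 3 and 4. The forecaster mistakenly thought that path 1 would keep the C9 methyl group away from the methylthio group, though these groups are cis in its product, and expected that this path would lie marginally below path 2. The forecaster expected that path 3 would lie below path 4 in the other pair.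

Energies are given in electronic energy at ωB97M-V/def2-TZVP//B3LYP-D3(BJ)/def2-SVP in the gas phase and a barrier is counted from the separated molecules, unless something else is named. The blind forecast that the barriers would rise in the order path 1, path 2, path 3 and path 4 holds as far as the calculation tells them apart: in rising order of the barrier in electronic energy above the separated molecules at ωB97M-V/def2-TZVP//B3LYP-D3(BJ)/def2-SVP in the gas phase: path 1, 13.7 kcal/mol, and path 2, 14.0 kcal/mol, about the same; path 3, 15.7 kcal/mol, and path 4, 15.9 kcal/mol, about the same.

The forming bonds come next. At each transition state the reacting atoms form a ring of five atoms. For reading those bonds, by bond order is meant the Wiberg bond order in the IAO basis, at B3LYP-D3(BJ)/def2-SVP. The transition state is early in all four paths.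

Take path 4, where C9 meets C5. C9-C5 has covered 35% of the way to its product bond order at the transition state of path 4, and N6-C8 has covered 34% of the way to its product bond order. At the transition state of path 4, C9-C5 and N6-C8 are about equally far along. Path 1 joins C9 to C8 and N6 to C5. C9-C8 has covered 36% of the way to its product bond order at the transition state of path 1, and N6-C5 has covered 26% of the way to its product bond order. Path 2 makes the same pair of bonds. C9-C8 has covered 36% of the way to its product bond order at the transition state of path 2, and N6-C5 has covered 26% of the way to its product bond order. Path 3 returns to the closure of path 4. C9-C5 has covered 35% of the way to its product bond order at the transition state of path 3, and N6-C8 has covered 34% of the way to its product bond order. At the transition state of path 3, C9-C5 and N6-C8 are about equally far along. One quantity sets all four transition states side by side. In rising order of the synchronicity at the transition state: path 1, 0.84, and path 2, 0.84, about the same; path 4, 0.98, and path 3, 0.99, about the same.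

Now the gaps between the barriers. The barrier in electronic energy above the separated molecules at ωB97M-V/def2-TZVP//B3LYP-D3(BJ)/def2-SVP in the gas phase of path 1 and that of path 2 lie 0.3 kcal/mol apart, which counts as about the same. Path 1 and path 2 lie too close to name a winner. Path 1 also stands against the two paths that join C9 to C5: the barrier in electronic energy above the separated molecules at ωB97M-V/def2-TZVP//B3LYP-D3(BJ)/def2-SVP in the gas phase of path 1 lies 2.0 kcal/mol below that of path 3, and the barrier in electronic energy above the separated molecules at ωB97M-V/def2-TZVP//B3LYP-D3(BJ)/def2-SVP in the gas phase of path 1 lies 2.2 kcal/mol below that of path 4. The series has a range of 2.2 kcal/mol between the lowest and the highest value of the barrier in electronic energy above the separated molecules at ωB97M-V/def2-TZVP//B3LYP-D3(BJ)/def2-SVP in the gas phase in the series.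

Now the products. In rising order of the reaction energy in electronic energy between the separate, relaxed molecules of the two sides at ωB97M-V/def2-TZVP//B3LYP-D3(BJ)/def2-SVP in the gas phase: path 2, -42.7 kcal/mol, and path 1, -42.3 kcal/mol, about the same; path 3, -39.3 kcal/mol, and path 4, -38.4 kcal/mol, about the same. Does the reaction energy go along with the barrier here?

Among the four paths, in every pair that differs in both, the lower barrier in electronic energy above the separated molecules at ωB97M-V/def2-TZVP//B3LYP-D3(BJ)/def2-SVP in the gas phase goes with the lower reaction energy between the separate, relaxed molecules of the two sides.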